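I start with what is drawn. The reactant is `CNC(=O)/[CH:5]=[CH:2]/[CH2:9][O:3][C:4]#[N:1]`. A cyanate group hangs on the methylene carbon C9 through O3. C9 sits next to the alkene C2-C5. C5 carries the methylamide group. The product is `CNC(=O)[C@@H:5]([CH:2]=[CH2:9])[N:1]=[C:4]=[O:3]`, where C5 bears an isocyanate group and a vinyl group.

Now the bonds. N1-C5 forms. O3-C9 breaks. C9-C2 rises to a double bond, and C2-C5 drops to a single bond. C4-O3 rises to a double bond, and N1-C4 drops to a double bond. The reacting atoms form a ring of six atoms at the transition state, with the amide carbonyl group s-cis to the reacting C2-C5 double bond.

What would one expect for the height? The forecaster reasoned that rearrangements of this kind should be facile. It reasoned that the nitrogen lone pair and the cumulated heteroatom system should make the reorganisation of the pi system cheap. The forecaster thought the amide on C5 would pull electron density out of the alkene, which should raise the barrier somewhat. It reasoned that the s-cis arrangement should cost something extra as well.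

And the energy of the whole step? The forecaster expected the change of functional group to decide it, since the isocyanate should be much more stable than the cyanate. The forecaster thought the move of the alkene out of conjugation with the amide would take back a part of that gain.

I need a convention now: barriers are counted from the reactant at its lowest located minimum; unless something else is named they are given in electronic energy, in the gas phase, at ωB97M-V/def2-TZVP//B3LYP-D3(BJ)/def2-SVP. The saddle point then stands at a barrier of 17.4 kcal/mol in electronic energy above the reactant at its lowest located minimum at ωB97M-V/def2-TZVP//B3LYP-D3(BJ)/def2-SVP in the gas phase. On that height, the blind forecast of 25.0 kcal/mol for the barrier in electronic energy above the reactant at its lowest located minimum at ωB97M-V/def2-TZVP//B3LYP-D3(BJ)/def2-SVP in the gas phase came out 7.6 kcal/mol too high. For the two sides I get a reaction energy of -26.7 kcal/mol in electronic energy between the separate, relaxed molecules of the two sides at ωB97M-V/def2-TZVP//B3LYP-D3(BJ)/def2-SVP in the gas phase. The blind forecast of -22.0 kcal/mol for the reaction energy in electronic energy between the separate, relaxed molecules of the two sides at ωB97M-V/def2-TZVP//B3LYP-D3(BJ)/def2-SVP in the gas phase came out 4.7 kcal/mol too high.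

Next I change the kind of energy, one at a time. With the vibrational ground level included I find a barrier of 16.4 kcal/mol in electronic energy with zero-point energy above the reactant at its lowest located minimum at ωB97M-V/def2-TZVP//B3LYP-D3(BJ)/def2-SVP in the gas phase. Then comes a barrier of 16.0 kcal/mol in enthalpy above the reactant at its lowest located minimum at ωB97M-V/def2-TZVP//B3LYP-D3(BJ)/def2-SVP in the gas phase. The free energy of activation is the free energy of the saddle point minus that of the reactant, thermal and entropic terms included. The harmonic treatment yields a barrier of 17.6 kcal/mol in free energy (harmonic, 1 atm) above the reactant at its lowest located minimum at ωB97M-V/def2-TZVP//B3LYP-D3(BJ)/def2-SVP in the gas phase. Treating the low modes separately and changing the standard state leaves me with a barrier of 17.2 kcal/mol in free energy (low modes after Grimme, 1 M) above the reactant at its lowest located minimum at ωB97M-V/def2-TZVP//B3LYP-D3(BJ)/def2-SVP in the gas phase.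

Now I hold the geometries and change the level: keeping the structures of the saddle point and of the minima on both sides as B3LYP-D3(BJ)/def2-SVP gave them, the barrier in electronic energy above the reactant at its lowest located minimum in the gas phase is 12.0 kcal/mol at B3LYP-D3(BJ)/def2-SVP, 10.1 kcal/mol at B3LYP-D3(BJ)/def2-TZVP, 15.9 kcal/mol at PBE0-D3(BJ)/def2-SVP, 16.5 kcal/mol at ωB97X-D/6-311+G(d,p) and 17.4 kcal/mol at ωB97M-V/def2-TZVP. I go through the shifts against the geometry's own level. With the other basis set, going from B3LYP-D3(BJ)/def2-SVP to B3LYP-D3(BJ)/def2-TZVP//B3LYP-D3(BJ)/def2-SVP, in electronic energy in the gas phase, lowers the barrier, counted from the reactant at its lowest located minimum, by 1.9 kcal/mol. With another functional, going from B3LYP-D3(BJ)/def2-SVP to PBE0-D3(BJ)/def2-SVP//B3LYP-D3(BJ)/def2-SVP, in electronic energy in the gas phase, raises the barrier, counted from the reactant at its lowest located minimum, by 3.9 kcal/mol. And finally, going from B3LYP-D3(BJ)/def2-SVP to ωB97X-D/6-311+G(d,p)//B3LYP-D3(BJ)/def2-SVP, in electronic energy in the gas phase, raises the barrier, counted from the reactant at its lowest located minimum, by 4.5 kcal/mol.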